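Which groups sit on the reacting atoms of `C[Si](C)(C)C[C@H:5]1[CH:9]=[CH:2][CH2:7][C:6](=O)[O:8]1>>C[Si](C)(C)C/[CH:5]=[CH:9]\[CH:2]=[CH2:7].O=[C:6]=[O:8]`? C5 carries the trimethylsilylmethyl group and is bonded to the ring oxygen O8. C6 is the carbonyl carbon between O8 and the methylene carbon C7. C9 and C2 share the ring double bond. The ring of the reactant has six atoms.

What happens to these bonds? The step drawn here, read from left to right, is a retro-hetero-Diels-Alder loss of carbon dioxide from a 3,6-dihydro-2-pyranone to a diene. C7-C6 breaks and C5-O8 breaks. C7-C2 rises to a double bond, C9-C5 rises to a double bond and O8-C6 rises to a double bond, while C2-C9 drops to a single bond.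

How high should the climb be? The forecaster judged the extrusion thermally demanding because two sigma bonds would be paid for by only one new pi bond and the strong double bonds of the leaving fragment. It reasoned that C5-O8 would stretch first and leave partial positive character on C5. The silicon one carbon removed from C5 should stabilise that charge through its carbon-silicon bond. The barrier should then sit somewhat below that of an unsubstituted ring.

And the balance of the step? The forecaster reasoned that the conjugation of the new diene and the strength of the carbon dioxide bonds would outweigh the loss of two sigma bonds.

So what does the calculation say of the climb? What follows is electronic energy at ωB97M-V/def2-TZVP on geometries from B3LYP-D3(BJ)/def2-SVP in the gas phase wherever nothing else is named, with each barrier counted from the reactant at its lowest located minimum. The calculation arrives at a barrier in electronic energy above the reactant at its lowest located minimum at ωB97M-V/def2-TZVP//B3LYP-D3(BJ)/def2-SVP in the gas phase that comes to 45.9 kcal/mol. The blind forecast of 38.0 kcal/mol for the barrier in electronic energy above the reactant at its lowest located minimum at ωB97M-V/def2-TZVP//B3LYP-D3(BJ)/def2-SVP in the gas phase lies 7.9 kcal/mol under the calculated value.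

From where else can the count begin? The path has its own starting point, and from it the calculation reports a barrier in electronic energy above the minimum at the reactant end of the path at ωB97M-V/def2-TZVP//B3LYP-D3(BJ)/def2-SVP in the gas phase that comes to 45.9 kcal/mol.

What do other levels make of the same geometries? With the saddle point and the minima on both sides kept as optimised at B3LYP-D3(BJ)/def2-SVP, the barrier in electronic energy above the reactant at its lowest located minimum in the gas phase comes to 39.3 kcal/mol at B3LYP-D3(BJ)/def2-SVP, 38.8 kcal/mol at B3LYP-D3(BJ)/6-31G(d), 44.8 kcal/mol at PBE0-D3(BJ)/def2-SVP and 45.9 kcal/mol at ωB97M-V/def2-TZVP. Set beside the level of the geometries, the two other levels read as follows in turn. In electronic energy in the gas phase, the change from B3LYP-D3(BJ)/def2-SVP to B3LYP-D3(BJ)/6-31G(d)//B3LYP-D3(BJ)/def2-SVP moves the barrier, counted from the reactant at its lowest located minimum, by 0.5 kcal/mol, which counts as about the same. Next, in electronic energy in the gas phase, the change from B3LYP-D3(BJ)/def2-SVP to PBE0-D3(BJ)/def2-SVP//B3LYP-D3(BJ)/def2-SVP raises the barrier, counted from the reactant at its lowest located minimum, by 5.5 kcal/mol.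

What does a surrounding medium do to the climb? For the first solvent, going from the gas phase to a conductor-like polarizable continuum model of acetonitrile at B3LYP-D3(BJ)/def2-SVP, in electronic energy, lowers the barrier, counted from the reactant at its lowest located minimum, by 3.7 kcal/mol. With the second model, going from the gas phase to the SMD (solvation model based on density) continuum model of acetonitrile at B3LYP-D3(BJ)/def2-SVP, in electronic energy, lowers the barrier, counted from the reactant at its lowest located minimum, by 3.2 kcal/mol. For the other solvent, going from the gas phase to a conductor-like polarizable continuum model of toluene at B3LYP-D3(BJ)/def2-SVP, in electronic energy, lowers the barrier, counted from the reactant at its lowest located minimum, by 1.9 kcal/mol. Lastly, going from the gas phase to the SMD (solvation model based on density) continuum model of toluene at B3LYP-D3(BJ)/def2-SVP, in electronic energy, lowers the barrier, counted from the reactant at its lowest located minimum, by 1.3 kcal/mol.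

Where does the step lead? The path closes with a reaction energy in electronic energy between the minima at the two ends of the path at ωB97M-V/def2-TZVP//B3LYP-D3(BJ)/def2-SVP in the gas phase that comes to 3.0 kcal/mol. The geometry's own level has a reaction energy in electronic energy between the minima at the two ends of the path at B3LYP-D3(BJ)/def2-SVP in the gas phase that comes to 0.9 kcal/mol. The two sides show a reaction energy in electronic energy between the separate, relaxed molecules of the two sides at ωB97M-V/def2-TZVP//B3LYP-D3(BJ)/def2-SVP in the gas phase that comes to 2.8 kcal/mol. The blind forecast of -3.0 kcal/mol for the reaction energy in electronic energy between the separate, relaxed molecules of the two sides at ωB97M-V/def2-TZVP//B3LYP-D3(BJ)/def2-SVP in the gas phase lies 5.8 kcal/mol under the calculated value.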